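A: Begin with the ring of five atoms in which the bonds change. In the reactant `C=C(N=[N+:8]=[N-:7])[C-:4]=[NH2+:3]` the chain runs from C4 to the carbon that bears the methylene group, on to the inner nitrogen of the azide, then to N8 and out to N7. The two ends of that chain, C4 and N7, are unbonded.

B: And in the product `C=C1N=[N:8][N:7]=[C:4]1[NH2:3]` they are joined. So C4-N7 forms, and a five-membered ring closes. What else do the drawings show?

A: The formal charges. C4 is drawn with a negative charge and N3 with a positive one; N8 is drawn positive and N7 negative. In the product all four are neutral. C4-N3 drops to a single bond, and the amino group stays on C4 outside the ring. N8-N7 is drawn double in the reactant and single in the product.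

B: Then I count N8-N7 among the bonds that change. The methylene group stays exocyclic throughout, as drawn. The whole reaction is `C=C(N=[N+:8]=[N-:7])[C-:4]=[NH2+:3]>>C=C1N=[N:8][N:7]=[C:4]1[NH2:3]`. What do you want to ask?

A: Three things. How long is C4-N7 near the top of the path, and what bond order does it have there? Where does the transition state lie in the stretch in which the bonds change? How high is the climb, and where does the path end?

B: Conventions, then, since we need both bond orders and energies.

A: For the bonds, the bond orders are of Wiberg's kind, in the IAO basis. For the energies, what follows is electronic energy at B3LYP-D3(BJ)/def2-SVP in the gas phase wherever nothing else is named, with each barrier counted from the minimum at the reactant end of the path.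

B: Good. Does the ring closure go through any stop on the way?

A: By the calculation, the path has a single stage.

B: Then look at the gap between C4 and N7 close to the top.

A: The calculation finds that 24% into the stretch of the path in which the bonds change, the electronic energy at B3LYP-D3(BJ)/def2-SVP in the gas phase stands at 17.7 kcal/mol above the minimum at the reactant end of the path; C4-N7 is 2.30 Å long (bond order 0.27).

B: And the transition state itself, where is it?

A: In the calculation the transition state comes at 28% of the stretch of the path in which the bonds change. In terms of the bonds, judged by how far the bond changes have come, the transition state is early.

B: So how far along must we go until the new bond is midway?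

A: The calculation shows that C4-N7 reaches half of its change at 64% of the stretch of the path in which the bonds change.

B: Now the height. What does the saddle point cost?

A: The calculation gives a barrier of 17.8 kcal/mol in electronic energy above the minimum at the reactant end of the path at B3LYP-D3(BJ)/def2-SVP in the gas phase. On the same geometries it gives a barrier of 19.3 kcal/mol in electronic energy above the minimum at the reactant end of the path at ωB97M-V/def2-TZVP//B3LYP-D3(BJ)/def2-SVP in the gas phase.

B: What remains is the product end. There the thing to look at is again C4-N7, now one side of the closed ring, and the energy of the ring against the open chain.

A: At that end the calculation finds that 100% into the stretch of the path in which the bonds change, the electronic energy at B3LYP-D3(BJ)/def2-SVP in the gas phase stands at -30.9 kcal/mol above the minimum at the reactant end of the path; C4-N7 is 1.40 Å long (bond order 1.49).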